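What is the barrier of the step below, and how long are its two changing bonds at the saddle point?

The forecaster could see the structures, the bonds that change, the level and the medium; it could see no number of the calculation. The reaction as drawn is `[O:6]([CH2:4][CH:2]=[CH2:9])[C:5]1=[CH:8]N(C1)c1nc(nc(c1C)N1CCCCCC1)C1CC1>>N1([C@@H:8]([CH2:9][CH:2]=[CH2:4])[C:5](C1)=[O:6])c1c(C)c(nc(n1)C1CC1)N1CCCCCC1`. As drawn, the step is the Claisen rearrangement of an allyl enol ether.

The reactant holds a four-membered ring with one nitrogen and one carbon-carbon double bond in it, and a pyrimidine ring sits on that nitrogen. C4-O6 breaks and C9-C8 forms. In the product, O6 is a carbonyl oxygen on C5, the chain hangs on C8 through C9, and C2-C4 is the double bond at the end of that chain.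

The forecaster expected the ring nitrogen on C8 to stabilise a polarised transition state as a donor. It reasoned that a double bond inside so small a ring would be costly and that part of this cost should be repaid at the transition state. It expected the step to be strongly downhill, and that should favour a lower barrier. The forecaster also thought that the group on nitrogen and the small ring angle would make the approach of C9 slightly awkward. It concluded that the barrier should be lowered on balance.

For the geometry, the forecaster assumed bond breaking ahead of bond making. It reasoned that the donor at C8 should push the transition state toward allyl-plus-enolate character. It therefore expected C4-O6 to be stretched and C9-C8 to remain long.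

Both energies and geometries were obtained with a neural network potential named OrbMol v2. Gas-phase electronic energy is meant, measured from the minimum on the reactant side.

Comparing the two sides of the step gives a reaction energy that comes to -33.0 kcal/mol from the first minimum to the last. The calculation arrives at a barrier of 22.3 kcal/mol. The blind forecast of 24.0 kcal/mol for the barrier was 1.7 kcal/mol too high. The path started from a single starting conformer.

Now the bonds. The Wiberg bond orders stem from GFN2-xTB. The saddle point has a bond order of 0.30 for C9-C8 in the transition structure and a bond order of 0.42 for C4-O6. On the side of C5 it has a bond order of 1.36 for C5-C8 and a bond order of 1.44 for O6-C5. On the side of C2 it has a bond order of 1.38 for C2-C4 and a bond order of 1.55 for C9-C2.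

The lengths complete the answer. The reactant has a C4-O6 separation of 1.43 Å in the path's first minimum, and the transition state has C4-O6 measuring 1.90 Å at the saddle. The guess of 2.02 Å for C4-O6 turned out 0.12 Å too long.

For the new bond, the product has a C9-C8 length of 1.52 Å at the path's product end, and the transition state has C9-C8 of length 2.25 Å at the transition state. The forecast of 2.35 Å for C9-C8 was 0.10 Å too long. The potential imitates ωB97M-V with def2-TZVPD. The energy of the saddle point was lowered by three tenths of a kcal/mol, a correction fitted to DFT on related steps.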